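`C[N+:8]([B-:2](F)(F)[CH2:3][C:5](c1cccc(F)c1)=[CH2:7])=[CH2:9]`

The ring in which the bonds change has six atoms: B2, C3, C5, C7, C9 and N8. They carry these labels in the reaction as drawn, `C[N+:8]([B-:2](F)(F)[CH2:3][C:5](c1cccc(F)c1)=[CH2:7])=[CH2:9]>>C[N:8]([B:2](F)F)[CH2:9][CH2:7][C:5](c1cccc(F)c1)=[CH2:3]`. The step drawn here, read from left to right, is a transfer of the allyl group from boron to the imine carbon within the adduct of an allylborane with an imine, over a ring of six, giving an aminoborane. The reactant is a single neutral molecule with two formal charges, negative on B2 and positive on N8. Its imine unit is the double bond N8-C9, and C9 is a methylene end. Its allyl group is attached to B2 through the methylene carbon C3; C5 is the middle carbon of that group, and C7, another methylene end, is joined to C5 by the double bond C7-C5. The product is also a single neutral molecule, an aminoborane, and it carries no formal charges. Neither drawn molecule contains the six atoms as a closed ring: C7 and C9 are unbonded in the reactant, and B2 and C3 are unbonded in the product. On the product side, C7-C9 is the new bond, a carbon-carbon single bond between the two methylene ends. C3-B2 breaks, and C3 becomes a methylene end. N8-C9 drops to a single bond, C7-C5 drops to a single bond, and C5-C3 rises to a double bond. Beyond the allyl and imine units, B2 bears two fluorine atoms, N8 bears a methyl group, and C5 bears a meta-fluorophenyl group. The class is one in which one molecule becomes another; energies, geometries and harmonic frequencies alike come from B3LYP-D3(BJ)/def2-SVP, gas phase; both reaction energies are taken between the reactant and the product, each at its lowest located minimum, the reactant side's energy being taken off the product side's. The electronic reaction energy of this step, -24.3 kcal/mol, becomes -22.5 kcal/mol with zero-point energy: the correction amounts to +1.8 kcal/mol. Every vibration keeps some energy even at absolute zero, its zero-point energy, and the correction is the change of that energy; as many molecules leave as entered, and what changes is how stiff the vibrations are. Whatever the class, over 17,607 computed steps in which one molecule becomes another, the largest with 26 non-hydrogen atoms, 0.0 kcal/mol is the median correction, and from -0.9 kcal/mol to +1.9 kcal/mol lie four in five; without a class to go by, the rule by the count of molecules gives the estimate: the electronic reaction energy itself, with a margin of 1.9 kcal/mol. In this class by itself 192 steps are counted: a median correction of +1.8 kcal/mol, with four in five from +1.5 kcal/mol to +2.1 kcal/mol; the step told here stands inside that range. With the class known, add 1.8 kcal/mol to a further step's electronic reaction energy to get the one with zero-point energy, with a margin of 0.3 kcal/mol (how far that range reaches from its median: at least four in five of the counted steps stay within that margin); what the margin covers is the correction's spread, not the error of a reaction energy. Worked on this step, the rule by the count of molecules keeps -24.3 kcal/mol; the calculation has -22.5 kcal/mol; the two lie 1.8 kcal/mol apart, inside the count's margin of 1.9 kcal/mol. With the class's median, -24.3 kcal/mol plus 1.8 kcal/mol, the estimate for this step, -22.5 kcal/mol, meets the computed value to the tenth; the nearer estimate is the class's.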